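The starting structure `C/[N:9]=[C:8](/[O:2][C:4](C)=O)c1c(F)c(F)c(F)c(F)c1F` carries a methyl group on N9 and a pentafluorophenyl ring on C8, and an acetyl group sits on O2 through its carbon C4. N9 and C8 are joined by a double bond, and O2 links C8 to C4. The step as drawn is `C/[N:9]=[C:8](\c1c(F)c(F)c(F)c(F)c1F)[O:2][C:4](C)=O>>C[N:9]([C:8](c1c(F)c(F)c(F)c(F)c1F)=[O:2])[C:4](C)=O`. N9-C4 forms and O2-C4 breaks. C8-O2 rises to a double bond and C8-N9 drops to a single bond. The step drawn here, read from left to right, is a Mumm rearrangement.

The forecaster pictured N9 attacking C4 with C4 still bound to O2. It reasoned that such a cyclic transition structure would be costly because the nitrogen lone pair would approach the carbonyl at a poor angle. The forecaster expected the pentafluorophenyl ring to lower the nucleophilicity of N9, which should make the attack harder. The forecaster argued that no solvent would stabilise a partly charged transition structure. The shift itself was expected to run downhill. The forecaster reasoned that two acyl groups on nitrogen would each gain delocalisation, and it judged that the new carbonyl at C8 would be stronger than the bonds it replaces.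

For the energies below, unless something else is named, an energy here is an electronic energy at ωB97M-V/def2-TZVP on geometries from B3LYP-D3(BJ)/def2-SVP in the gas phase, and a barrier is counted from the reactant at its lowest located minimum. The calculation gives a barrier in electronic energy above the reactant at its lowest located minimum at ωB97M-V/def2-TZVP//B3LYP-D3(BJ)/def2-SVP in the gas phase that comes to 22.5 kcal/mol. The blind forecast of 30.0 kcal/mol for the barrier in electronic energy above the reactant at its lowest located minimum at ωB97M-V/def2-TZVP//B3LYP-D3(BJ)/def2-SVP in the gas phase came out 7.5 kcal/mol too high.

One saddle point can be quoted in several kinds of energy. Zero-point energy is the vibrational energy that a molecule keeps even at absolute zero, and each structure on the path carries its own amount of it. This term brings a barrier in electronic energy with zero-point energy above the reactant at its lowest located minimum at ωB97M-V/def2-TZVP//B3LYP-D3(BJ)/def2-SVP in the gas phase that comes to 21.9 kcal/mol. Enthalpy comes next, with a barrier in enthalpy above the reactant at its lowest located minimum at ωB97M-V/def2-TZVP//B3LYP-D3(BJ)/def2-SVP in the gas phase that comes to 21.6 kcal/mol. Free energy then yields a barrier in free energy (harmonic, 1 atm) above the reactant at its lowest located minimum at ωB97M-V/def2-TZVP//B3LYP-D3(BJ)/def2-SVP in the gas phase that comes to 22.8 kcal/mol. Treating the low modes separately yields a barrier in free energy (low modes after Grimme, 1 atm) above the reactant at its lowest located minimum at ωB97M-V/def2-TZVP//B3LYP-D3(BJ)/def2-SVP in the gas phase that comes to 22.3 kcal/mol. The move to the other standard state yields a barrier in free energy (harmonic, 1 M) above the reactant at its lowest located minimum at ωB97M-V/def2-TZVP//B3LYP-D3(BJ)/def2-SVP in the gas phase that comes to 22.8 kcal/mol and a barrier in free energy (low modes after Grimme, 1 M) above the reactant at its lowest located minimum at ωB97M-V/def2-TZVP//B3LYP-D3(BJ)/def2-SVP in the gas phase that comes to 22.3 kcal/mol.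

The structures can also stay fixed while the method changes. Across the methods at hand, the barrier in electronic energy above the reactant at its lowest located minimum in the gas phase, always with the saddle point and the minima on both sides as optimised at B3LYP-D3(BJ)/def2-SVP, comes to 20.2 kcal/mol at B3LYP-D3(BJ)/def2-SVP, 19.9 kcal/mol at B3LYP/6-31G(d), 25.2 kcal/mol at M06-2X/6-31G(d), 22.0 kcal/mol at ωB97X-D/6-311+G(d,p) and 22.5 kcal/mol at ωB97M-V/def2-TZVP. Each of them can then be held against the method that produced the geometries. In one case, set against B3LYP-D3(BJ)/def2-SVP, B3LYP/6-31G(d)//B3LYP-D3(BJ)/def2-SVP moves the barrier, counted from the reactant at its lowest located minimum, by 0.3 kcal/mol, which counts as about the same, both in electronic energy in the gas phase. In a second, set against B3LYP-D3(BJ)/def2-SVP, M06-2X/6-31G(d)//B3LYP-D3(BJ)/def2-SVP raises the barrier, counted from the reactant at its lowest located minimum, by 5.0 kcal/mol, both in electronic energy in the gas phase. In a third, set against B3LYP-D3(BJ)/def2-SVP, ωB97X-D/6-311+G(d,p)//B3LYP-D3(BJ)/def2-SVP raises the barrier, counted from the reactant at its lowest located minimum, by 1.8 kcal/mol, both in electronic energy in the gas phase.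

The step leads to the product `CC(=O)N(C)C(=O)c1c(F)c(F)c(F)c(F)c1F`. The path delivers a reaction energy in electronic energy between the minima at the two ends of the path at ωB97M-V/def2-TZVP//B3LYP-D3(BJ)/def2-SVP in the gas phase that comes to -17.5 kcal/mol. The optimising method shows a reaction energy in electronic energy between the minima at the two ends of the path at B3LYP-D3(BJ)/def2-SVP in the gas phase that comes to -19.9 kcal/mol. The separated molecules show a reaction energy in electronic energy between the separate, relaxed molecules of the two sides at ωB97M-V/def2-TZVP//B3LYP-D3(BJ)/def2-SVP in the gas phase that comes to -13.7 kcal/mol. The blind forecast of -12.0 kcal/mol for the reaction energy in electronic energy between the separate, relaxed molecules of the two sides at ωB97M-V/def2-TZVP//B3LYP-D3(BJ)/def2-SVP in the gas phase came out 1.7 kcal/mol too high, which counts as a hit.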